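`Fc1c(F)c(F)c([C:1]([S:6][CH2:8][CH:4]=[CH2:2])=[CH2:3])c(F)c1F`

Start at C1 in `Fc1c(F)c(F)c([C:1]([S:6][CH2:8][CH:4]=[CH2:2])=[CH2:3])c(F)c1F`: it carries a pentafluorophenyl ring, the sulfur S6 and, by a double bond, the methylene end C3. S6 holds an allyl group, running from C8 through C4 to the methylene end C2. Here is the step as drawn: `Fc1c(F)c(F)c([C:1]([S:6][CH2:8][CH:4]=[CH2:2])=[CH2:3])c(F)c1F>>Fc1c(F)c(F)c([C:1](=[S:6])[CH2:3][CH2:2][CH:4]=[CH2:8])c(F)c1F`. The step drawn here, read from left to right, is a Claisen-type [3,3]-sigmatropic rearrangement of an allyl vinyl or allyl aryl ether, sulfide or amine. Which bonds change? C3-C2 forms and S6-C8 breaks. C1-S6 rises to a double bond, C8-C4 rises to a double bond, C3-C1 drops to a single bond and C4-C2 drops to a single bond.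

What would you expect from these structures alone? The forecaster reasoned that the long, weak bonds of sulfur to carbon would make S6-C8 easy to stretch. It expected this to lower the barrier compared with an oxygen analogue. It thought the pentafluorophenyl group on C1 would bring some charge separation that sulfur could accommodate. It expected a further small lowering from that. For the energy of the whole step, the forecaster thought a weak carbon-sulfur pi bond would cost the step the large exothermicity of the oxygen case. It expected the strong new C3-C2 bond to tilt the step downhill. It also expected conjugation of the thiocarbonyl on C1 with the ring to help. The product should then end below the reactant.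

At the saddle point the reacting atoms form a ring of six atoms, a chair, laid out roughly as in the chair form of cyclohexane. One convention comes before any energy: unless something else is named, barriers are counted from the reactant at its lowest located minimum and given in electronic energy, in the gas phase, at ωB97M-V/def2-TZVP//B3LYP-D3(BJ)/def2-SVP. How high is that saddle point? The calculation gives a barrier that comes to 25.9 kcal/mol above the reactant at its lowest located minimum, in electronic energy at ωB97M-V/def2-TZVP//B3LYP-D3(BJ)/def2-SVP in the gas phase. The blind forecast of 26.0 kcal/mol for the barrier in electronic energy above the reactant at its lowest located minimum at ωB97M-V/def2-TZVP//B3LYP-D3(BJ)/def2-SVP in the gas phase was 0.1 kcal/mol too high, which counts as a hit.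

You now have the bare electronic value, so let us go through the other kinds of energy. Zero-point energy is the vibrational energy that a molecule keeps even in its lowest state, which a bare electronic energy leaves out. Include it and you have a barrier that comes to 25.8 kcal/mol above the reactant at its lowest located minimum, in electronic energy with zero-point energy at ωB97M-V/def2-TZVP//B3LYP-D3(BJ)/def2-SVP in the gas phase. Next in line stands a barrier that comes to 25.1 kcal/mol above the reactant at its lowest located minimum, in enthalpy at ωB97M-V/def2-TZVP//B3LYP-D3(BJ)/def2-SVP in the gas phase. For the free energy, the calculation arrives at a barrier that comes to 26.9 kcal/mol above the reactant at its lowest located minimum, in free energy (harmonic, 1 atm) at ωB97M-V/def2-TZVP//B3LYP-D3(BJ)/def2-SVP in the gas phase. What about the standard state? Change it and you find a barrier that comes to 26.9 kcal/mol above the reactant at its lowest located minimum, in free energy (harmonic, 1 M) at ωB97M-V/def2-TZVP//B3LYP-D3(BJ)/def2-SVP in the gas phase. And the low modes? Treat them differently and you find a barrier that comes to 26.4 kcal/mol above the reactant at its lowest located minimum, in free energy (low modes after Grimme, 1 atm) at ωB97M-V/def2-TZVP//B3LYP-D3(BJ)/def2-SVP in the gas phase. Change the standard state once more and you have a barrier that comes to 26.4 kcal/mol above the reactant at its lowest located minimum, in free energy (low modes after Grimme, 1 M) at ωB97M-V/def2-TZVP//B3LYP-D3(BJ)/def2-SVP in the gas phase.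

Where does the step lead? The path ends with a -3.6 kcal/mol reaction energy between the minima at the two ends of the path, in electronic energy at ωB97M-V/def2-TZVP//B3LYP-D3(BJ)/def2-SVP in the gas phase. A second value is a -5.8 kcal/mol reaction energy between the minima at the two ends of the path, in electronic energy at B3LYP-D3(BJ)/def2-SVP in the gas phase. There is also a -1.7 kcal/mol reaction energy between the reactant and the product, each at its lowest located minimum, in electronic energy at ωB97M-V/def2-TZVP//B3LYP-D3(BJ)/def2-SVP in the gas phase. The blind forecast of -6.0 kcal/mol for the reaction energy in electronic energy between the reactant and the product, each at its lowest located minimum at ωB97M-V/def2-TZVP//B3LYP-D3(BJ)/def2-SVP in the gas phase was 4.3 kcal/mol too low.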